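Which bonds have to be made and broken, between which labelled atoms, in `C[C:6](C)=[S+:7][O-:1].C1CC1[C:9]#[CH:4]>>C[C:6]1(C)[S:7][O:1][CH:4]=[C:9]1C1CC1`? As drawn, from left to right, this step is a 1,3-dipolar cycloaddition of a sulfine (a thiocarbonyl oxide) to an alkyne. C6-C9 and O1-C4 are the two bonds that have to be made. Of the bonds drawn on the left, none is gone on the right: C6-S7 drops to a single bond, and C9-C4, a triple bond on the left, is a double bond on the right. Two molecules stand on the left. The sulfine `C[C:6](C)=[S+:7][O-:1]` has C6 doubly bonded to S7 and S7 singly bonded to O1; S7 bears the formal positive charge, O1 the formal negative charge, and C6 carries two methyl groups. The alkyne `[CH:4]#[C:9]C1CC1` ends in C4, which bears one hydrogen, while C9 at the other end of the triple bond carries a cyclopropyl group, a three-membered carbon ring. One uncharged molecule stands on the right: `C[C:6]1(C)[S:7][O:1][CH:4]=[C:9]1C1CC1`, a five-membered ring running C6, S7, O1, C4, C9. The oxygen end of the sulfine is bonded there to the hydrogen-bearing carbon of the alkyne, and the carbon end to the carbon that bears the cyclopropyl group. Both levels are run on one set of geometries, from B3LYP-D3(BJ)/def2-SVP; by reaction energy is meant the difference between the separate, relaxed molecules of the two sides; all energies are electronic energies in the gas phase. This step's reaction energy reads -57.3 kcal/mol at B3LYP-D3(BJ)/def2-SVP and -38.8 kcal/mol at B3LYP-D3(BJ)/def2-TZVP: the reaction energy shifts by +18.5 kcal/mol. For this class (679 counted steps), the median shift is +19.0 kcal/mol and eight of ten fall between +17.7 kcal/mol and +20.7 kcal/mol; among those counted, this step lies inside that span. For a further step of this class, the class's rule gives that step's reaction energy at B3LYP-D3(BJ)/def2-TZVP as the one at B3LYP-D3(BJ)/def2-SVP plus 19.0 kcal/mol, with a margin of 1.7 kcal/mol, that span's farthest reach from its median; what the margin covers is the shift's spread among the counted steps, not the error of either level. This step by the rule: -57.3 kcal/mol plus 19.0 kcal/mol comes to -38.3 kcal/mol; the value computed at B3LYP-D3(BJ)/def2-TZVP is -38.8 kcal/mol; the difference, 0.5 kcal/mol, is inside the margin.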